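Given `C[N+:7](=[CH2:2])[N-:5]C(=O)C(F)(F)F.C[Se][CH:3]=[CH2:4]>>C[Se][C@@H:3]1[CH2:2][N:7](C)[N:5](C(=O)C(F)(F)F)[CH2:4]1`, the forecaster thought the substituents set the electronics. As drawn, from left to right, this step is a 1,3-dipolar cycloaddition of an azomethine imine to an alkene. Partner A is `[CH2:2]=[N+:7](C)[N-:5]C(=O)C(F)(F)F`, which bears C2, N5 and N7, and partner B is `[CH2:4]=[CH:3][Se]C`, which bears C3 and C4. In partner A, N7 carries a methyl group and is double-bonded to the methylene carbon C2, while N5 carries the trifluoroacetyl group. In partner B, C3 carries the methylseleno group and C4 is the methylene end of the double bond. The drawn product is a five-membered ring, closed by the two new bonds C2-C3 and N5-C4, and in it C2-N7 and C3-C4 are drawn as single bonds.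

The forecaster reasoned that the trifluoroacetyl group would drain electron density from N5 and lower the frontier orbitals of partner A. It reasoned that the methylseleno group would donate through its lone pair into the double bond and make C4 the nucleophilic carbon. Cationic character developing at C3 should draw stabilization from the adjacent selenium. Bonding of C4 to N5 was thought to make the best use of this polarization, probably mistakenly, since N5 is the nucleophilic end of the azomethine imine and C2 the electrophilic one. The forecaster concluded that N5-C4 should be the shorter of the two forming bonds at the transition state, with C2-C3 the longer one and its carbon only loosely engaged. The forecaster judged that orbital matching between a delocalized partner A and an unactivated, monosubstituted partner B would be moderate. It reasoned that the association of two molecules would add a free-energy cost on top of the electronic barrier, through lost translational and rotational freedom. The barrier was thought to be built from these two parts. The forecaster pictured both forming bonds still well beyond their final lengths. It reasoned that the reacting atoms would have only begun to pyramidalize. The forecaster concluded that the transition state should lie centrally along the path.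

Now the computed path. The saddle point has a single imaginary frequency of 378i cm-1, and along the path the bonds change in one stage. How long are the two forming bonds there? The calculation places the new carbon-carbon bond at two points of the path, with C2-C3 at 1.54 Å at the product end of the path and C2-C3 at 2.21 Å at the transition state. The forecast of 2.42 Å for C2-C3 was 0.21 Å too long. For the new carbon-nitrogen bond the computed geometries have N5-C4 at 1.48 Å at the product end of the path and N5-C4 at 2.22 Å at the transition state. The forecast of 2.06 Å for N5-C4 was 0.16 Å too short. The motion across the saddle point adds a further view of these two bonds: of the stretching of the two forming bonds in the imaginary mode, C2-C3 makes up 75%.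

The next question is how far the bonding has gone. For this, the bond orders are of Wiberg's kind, in the IAO basis and the charges are IAO charges, at B3LYP-D3(BJ)/def2-SVP. The two new bonds appear as C2-C3 with a bond order of 0.37 at the transition state and N5-C4 with a bond order of 0.30. The two drawn double bonds of the partners appear as C2-N7 with a bond order of 1.39 and C3-C4 with a bond order of 1.54. C2-C3 has covered 38% of the way to its product bond order, and N5-C4 has covered 31% of the way to its product bond order. On average the two forming bonds stand at 35% of their change in bond order, and the structure has a synchronicity of 0.91 at the transition state. The blind forecast that the transition state would be central does not hold: the transition state is early.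

Which pair of frontier orbitals lies closer? The computed levels include the HOMO of partner B at -5.7 eV at B3LYP-D3(BJ)/def2-SVP and the LUMO of partner A at -2.4 eV at B3LYP-D3(BJ)/def2-SVP. The gap from the HOMO of partner B to the LUMO of partner A at B3LYP-D3(BJ)/def2-SVP, 3.3 eV, is smaller than the gap from the HOMO of partner A to the LUMO of partner B at B3LYP-D3(BJ)/def2-SVP, 7.0 eV.

Energies come last: here the level is ωB97M-V/def2-TZVP//B3LYP-D3(BJ)/def2-SVP in the gas phase, energies are told in free energy (harmonic, 1 atm) and a barrier is measured from the separated molecules, save where something else is named. Over the whole step the calculation gives a reaction energy of -26.3 kcal/mol at ωB97M-V/def2-TZVP//B3LYP-D3(BJ)/def2-SVP in the gas phase, in free energy (harmonic, 1 atm), between the separate, relaxed molecules of the two sides. What does it cost to reach the saddle point? One part of the answer lies in the deformation of the partners, where the electronic distortion energy of partner B at B3LYP-D3(BJ)/def2-SVP in the gas phase, 8.2 kcal/mol, is smaller than that of partner A, 16.5 kcal/mol. The 16.5 kcal/mol of electronic energy to distort partner A, the 8.2 kcal/mol of electronic energy to distort partner B and the electronic interaction energy of -18.0 kcal/mol between them add up to the barrier of 6.7 kcal/mol in electronic energy above the separated molecules at B3LYP-D3(BJ)/def2-SVP in the gas phase. The step then comes with a 27.8 kcal/mol barrier at ωB97M-V/def2-TZVP//B3LYP-D3(BJ)/def2-SVP in the gas phase, in free energy (harmonic, 1 atm), above the separated molecules. The blind forecast of 26.0 kcal/mol for the barrier in free energy (harmonic, 1 atm) above the separated molecules at ωB97M-V/def2-TZVP//B3LYP-D3(BJ)/def2-SVP in the gas phase was 1.8 kcal/mol too low, which counts as a hit.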